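How close must the two reacting carbons come in this step, and how high is the barrier they meet?

The step as drawn is `c1([c:2]c(OC[CH:8]=[CH2:7])c(C(=O)O)cc1)N(Cc1ccc(cc1)C(C)(C)C)C(=O)CN(C)S(c1ccc(cc1)C)(=O)=O>>c1cc(ccc1C(C)(C)C)CN(c1ccc(c2[c:2]1[CH2:7][CH:8]CO2)C(=O)O)C(CN(S(=O)(=O)c1ccc(cc1)C)C)=O`.

In kind, the step is a closure of a six-membered ring by an aryl radical on an allyl group.

Which atoms react? C2 carries the unpaired electron in the reactant and bears no substituent. It stands on the benzene ring between the carbon bearing the ether oxygen and the carbon bearing the amide nitrogen. The carboxylic acid group stands on the ring carbon next to the oxygen-bearing one. Of the two alkene carbons, C7 is the terminal methylene and C8 the one bonded to the methylene on oxygen.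

Which bonds change? One bond forms, C7-C2, and the double bond C7-C8 becomes a single bond. No bond breaks as drawn. The product has a new six-membered ring fused to the benzene ring. Its unpaired electron stands on C8.

How far apart are C7 and C2 in the transition state, and how much of the double bond is left there? The drawn double bond shows a C7-C8 length of 1.32 Å in the path's first minimum. The saddle point has C7-C8 of length 1.35 Å at the saddle and a C7-C2 distance of 2.35 Å at the saddle point. The ring-closed product has C7-C2 at 1.52 Å at the path's product end and a C7-C8 distance of 1.48 Å in the path's last minimum.

How high does the barrier lie? For the energies, the zero is the starting minimum, with gas-phase electronic energy. The energies and geometries were taken from a neural network potential named OrbMol v2. The calculation gives the ring closure a 3.4 kcal/mol barrier. The barrier comes from one starting conformer.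

Where does the step end? Closing the ring carries a reaction energy that comes to -38.8 kcal/mol from the first minimum to the last. The potential mimics ωB97M-V in def2-TZVPD.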